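Let us start with what sits where on the board. In `FC(F)(F)[C:5]#[CH:6]` the trifluoromethyl group stands on C5, and C6 carries a hydrogen. The borane `C1CO[BH:8]O1` is a five-membered ring of boron, two oxygens and two carbons. B8 carries H8 and is flanked by both ring oxygens. Written out, the whole step is `FC(F)(F)[C:5]#[CH:6].C1CO[BH:8]O1>>FC(F)(F)/[CH:5]=[CH:6]/[B:8]1OCCO1`. Two bonds form, C6-B8 and C5-H8, and B8-H8 breaks.

As drawn, from left to right, this step is a hydroboration of an alkyne by a free monomeric borane, boron and hydrogen adding to one side over four centres.

How high should this climb be, judging from the structures alone? The forecaster reasoned that the two ring oxygens would temper the pull of boron on the triple bond. It reasoned that the trifluoromethyl group would make the alkyne a poorer nucleophile toward boron but would also make C5 a good site for hydride delivery, though this second premise is probably mistaken, since the group tends to make the far carbon, C6, the hydride-accepting end. On that premise it expected these two effects to offset each other and leave a barrier typical of uncatalysed additions of this kind. The forecaster also reasoned that a boron-hydrogen bond and the weak second component of the triple bond would be traded for a strong carbon-hydrogen bond and a strong vinylic carbon-boron bond. It expected the step to be clearly downhill on that exchange.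

Before the first energy we fix our terms: what follows is electronic energy at ωB97M-V/def2-TZVP on geometries from B3LYP-D3(BJ)/def2-SVP in the gas phase wherever nothing else is named, with each barrier counted from the separated molecules. The saddle point stands at a 36.3 kcal/mol barrier in electronic energy above the separated molecules at ωB97M-V/def2-TZVP//B3LYP-D3(BJ)/def2-SVP in the gas phase. The blind forecast of 28.0 kcal/mol for the barrier in electronic energy above the separated molecules at ωB97M-V/def2-TZVP//B3LYP-D3(BJ)/def2-SVP in the gas phase lies 8.3 kcal/mol under the calculated value.

Where do we count from? We have two zeros on the board, the separated molecules and the complex of the two partners. The second zero gives us a 40.1 kcal/mol barrier in electronic energy above the complex of the two partners at ωB97M-V/def2-TZVP//B3LYP-D3(BJ)/def2-SVP in the gas phase. Counted from the complex of the two partners the barrier in electronic energy at B3LYP-D3(BJ)/def2-SVP in the gas phase is 6.1 kcal/mol higher than counted from the separated molecules. The depth of the complex is no sharp number here: in a double-zeta basis close partners borrow each other's basis functions, and that lowers both the complex and the transition state by a few kcal/mol against the separated molecules.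

Now let us turn to the method. Keeping the structures of the saddle point and of the minima on both sides as B3LYP-D3(BJ)/def2-SVP gave them, the barrier in electronic energy above the separated molecules in the gas phase is 33.7 kcal/mol at B3LYP-D3(BJ)/def2-SVP, 34.6 kcal/mol at M06-2X/6-31G(d), 36.6 kcal/mol at M06-2X/def2-TZVP, 27.1 kcal/mol at PBE0-D3(BJ)/def2-SVP and 36.3 kcal/mol at ωB97M-V/def2-TZVP. We can take the shifts one at a time. To begin with, in electronic energy in the gas phase, the change from B3LYP-D3(BJ)/def2-SVP to M06-2X/6-31G(d)//B3LYP-D3(BJ)/def2-SVP moves the barrier, counted from the separated molecules, by 0.9 kcal/mol, which counts as about the same. Next on the board, in electronic energy in the gas phase, the change from B3LYP-D3(BJ)/def2-SVP to M06-2X/def2-TZVP//B3LYP-D3(BJ)/def2-SVP raises the barrier, counted from the separated molecules, by 2.9 kcal/mol. And for the remaining method, in electronic energy in the gas phase, the change from B3LYP-D3(BJ)/def2-SVP to PBE0-D3(BJ)/def2-SVP//B3LYP-D3(BJ)/def2-SVP lowers the barrier, counted from the separated molecules, by 6.6 kcal/mol.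

The continuum media come at the end of our list. Taking one solvent, going from the gas phase to a conductor-like polarizable continuum model of acetonitrile at B3LYP-D3(BJ)/def2-SVP, in electronic energy, moves the barrier, counted from the separated molecules, by 0.0 kcal/mol, which counts as about the same, and going from the gas phase to the SMD (solvation model based on density) continuum model of acetonitrile at B3LYP-D3(BJ)/def2-SVP, in electronic energy, moves the barrier, counted from the separated molecules, by 0.4 kcal/mol, which counts as about the same. For the other solvent, going from the gas phase to a conductor-like polarizable continuum model of toluene at B3LYP-D3(BJ)/def2-SVP, in electronic energy, moves the barrier, counted from the separated molecules, by 0.0 kcal/mol, which counts as about the same, and going from the gas phase to the SMD (solvation model based on density) continuum model of toluene at B3LYP-D3(BJ)/def2-SVP, in electronic energy, moves the barrier, counted from the separated molecules, by 0.2 kcal/mol, which counts as about the same.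

Where does the step lead? The path closes with a reaction energy of -53.8 kcal/mol in electronic energy between the minima at the two ends of the path at ωB97M-V/def2-TZVP//B3LYP-D3(BJ)/def2-SVP in the gas phase. The same path shows a reaction energy of -54.7 kcal/mol in electronic energy between the minima at the two ends of the path at B3LYP-D3(BJ)/def2-SVP in the gas phase. The step has a reaction energy of -57.6 kcal/mol in electronic energy between the separate, relaxed molecules of the two sides at ωB97M-V/def2-TZVP//B3LYP-D3(BJ)/def2-SVP in the gas phase. The blind forecast of -36.0 kcal/mol for the reaction energy in electronic energy between the separate, relaxed molecules of the two sides at ωB97M-V/def2-TZVP//B3LYP-D3(BJ)/def2-SVP in the gas phase lies 21.6 kcal/mol over the calculated value.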